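`C/[CH:5]=[S+:8]/[O-:7].C[C:2]#[C:3]c1ccoc1`

Two bonds have to be made, C5-C2 and O7-C3, in `C/[CH:5]=[S+:8]/[O-:7].C[C:2]#[C:3]c1ccoc1>>C[C@H:5]1[S:8][O:7][C:3](c2ccoc2)=[C:2]1C`. As drawn, from left to right, this step is a 1,3-dipolar cycloaddition of a sulfine (a thiocarbonyl oxide) to an alkyne.

Reading the left side: C5 carries a methyl group and a hydrogen and is drawn double-bonded to S8. S8 has the formal plus charge, and O7, singly bonded to S8, has the formal minus charge. In the other partner, C2 carries a methyl group, C3 carries the five-membered oxygen ring, and C2-C3 is the triple bond. The chain C5, S8, O7 has C5 and O7 at its ends, so each end has to reach one alkyne carbon. Mapping to keep straight: C5 pairs with C2, and O7 pairs with C3.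

Reading the right side: C5, S8, O7, C3 and C2 make up a five-membered ring. C5-S8 drops to a single bond, and C2-C3 is drawn as a double bond in that ring. The methyl groups stay on C5 and C2, and the oxygen ring stays on C3. S8-O7 is drawn single on both sides.

That leaves the path to follow, from the reactant end onward. Conventions for these notes: the level is B3LYP-D3(BJ)/def2-SVP in the gas phase and the energies are given in electronic energy, unless something else is named; a barrier is counted from the complex of the two partners. By bond order is meant the Wiberg bond order in the IAO basis.

Start with the two pairs that have to join, C5 with C2 and O7 with C3. At 27% of the stretch of the path in which the bonds change the electronic energy at B3LYP-D3(BJ)/def2-SVP in the gas phase is 20.3 kcal/mol above the complex of the two partners, with C5-C2 at 2.33 Å (bond order 0.22), O7-C3 at 2.38 Å (0.15).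

Where does the transition state lie? The transition state comes at 37% of the stretch of the path in which the bonds change, and judged by how far the bond changes have come, the transition state is early.

Its height goes down next. For the climb the calculation has a 21.7 kcal/mol barrier in electronic energy above the complex of the two partners at B3LYP-D3(BJ)/def2-SVP in the gas phase. Next to it goes a 28.8 kcal/mol barrier in electronic energy above the complex of the two partners at ωB97M-V/def2-TZVP//B3LYP-D3(BJ)/def2-SVP in the gas phase.

Do C5-C2 and O7-C3 change together or one after the other? Along the path C5-C2 changes before O7-C3. Bond by bond, C5-C2 is half changed at 44% of the stretch of the path in which the bonds change, and O7-C3 is half changed at 60% of that stretch. Along the path the bonds change in one stage.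

Now back to C5-C2 and O7-C3, the two new bonds of the ring.

At 99% of the stretch of the path in which the bonds change the electronic energy at B3LYP-D3(BJ)/def2-SVP in the gas phase is 30.4 kcal/mol below the complex of the two partners, with C5-C2 at 1.56 Å (bond order 0.97), O7-C3 at 1.47 Å (0.96). At 99% of that stretch the path is not yet at its end: the energy there lies 20.8 kcal/mol above the minimum at the product end of the path. The calculation gives a reaction energy of -51.2 kcal/mol in electronic energy between the minima at the two ends of the path at B3LYP-D3(BJ)/def2-SVP in the gas phase. The def2-SVP basis is too small for the bonds of oxidised sulfur. On the same geometries the more reliable ωB97M-V/def2-TZVP gives this step a reaction energy of -43.5 kcal/mol.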